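`CC(C)/[CH:1]=[N+:8]1\CCC(=O)[N-:4]1.C[CH:6]=[O:5]`

Two bonds have to be made in this reaction, C1-C6 and N4-O5: `CC(C)/[CH:1]=[N+:8]1\CCC(=O)[N-:4]1.C[CH:6]=[O:5]>>CC(C)[C@@H:1]1[N:8]2CCC(=O)[N:4]2[O:5][C@@H:6]1C`. Nothing has to break outright, but C1-N8 drops to a single bond and C6-O5 drops to a single bond.

Read the left side the way you read any planned step. The first partner is built on a five-membered ring that holds two neighbouring nitrogens and a carbonyl group. N8 carries the formal positive charge and is double-bonded to C1, the carbon with the isopropyl group. N4 carries the formal negative charge and is bonded to N8 and to the ring's carbonyl carbon. The second partner is an aldehyde with a methyl group on C6, and O5 is its carbonyl oxygen. So C1 has to find C6, and N4 has to find O5. The product has two five-membered rings that share a nitrogen-nitrogen bond.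

As drawn, from left to right, this step is a 1,3-dipolar cycloaddition of an azomethine imine to a carbonyl group. This way round is one of two ways in which these two partners could add; calculation alone does not settle which way such partners take in an experiment.

The calculation follows the endo transition state. For anyone planning this step, the open matters are the height of the climb and the order in which the new bonds appear. The setting, unless another is named: electronic energy, B3LYP-D3(BJ)/def2-SVP, the gas phase, with a barrier measured from the complex of the two partners. By bond order is meant the Wiberg bond order in the IAO basis, by charge the IAO charge.

Take C1-C6 and N4-O5 on the computed path. 24% of the way along the stretch of the path in which the bonds change, the electronic energy at B3LYP-D3(BJ)/def2-SVP in the gas phase lies 18.1 kcal/mol above the complex of the two partners; C1-C6 measures 2.36 Å (bond order 0.14), N4-O5 measures 2.44 Å (0.07).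

Where does the transition state lie? The transition state is reached at 64% of the stretch of the path in which the bonds change. That point carries a barrier that comes to 30.7 kcal/mol in electronic energy above the complex of the two partners at B3LYP-D3(BJ)/def2-SVP in the gas phase. Beside it stands a barrier that comes to 32.4 kcal/mol in electronic energy above the complex of the two partners at ωB97M-V/def2-TZVP//B3LYP-D3(BJ)/def2-SVP in the gas phase.

By bond order, how far have the two new bonds come at that point? The two forming bonds have made 57% of their change in bond order at the transition state, on average: by that measure (under 40% early, over 60% late) it is central; where it lies on the way, in per cent of the stretch, is another measure. Which of C1-C6 and N4-O5 has come further there? At the transition state, N4-O5 is less advanced than C1-C6.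

Do the two bonds change together or one after the other? Along the path C1-C6 changes before N4-O5. In the calculation, C1-C6 reaches half of its change at 51% of the stretch of the path in which the bonds change, and N4-O5 reaches half of its change at 72% of that stretch. The path has a single stage.

Now look again at C1-C6 and N4-O5 on the computed path. 74% of the way along the stretch of the path in which the bonds change, the electronic energy at B3LYP-D3(BJ)/def2-SVP in the gas phase lies 30.3 kcal/mol above the complex of the two partners; C1-C6 measures 1.66 Å (bond order 0.81), N4-O5 measures 1.96 Å (0.45). At 74% of that stretch the path is not yet at its end: the energy there lies 3.7 kcal/mol above the minimum at the product end of the path. The step has a reaction energy that comes to 26.6 kcal/mol in electronic energy between the minima at the two ends of the path at B3LYP-D3(BJ)/def2-SVP in the gas phase.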